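Before any energy, read the drawing: `CC(=O)N(C)[C:6]1=[C:3](C(F)(F)F)[O:1][C:2](=[O:10])[C:8]1=[O:9]>>CC(=O)N(C)[C:6]([C:3](C(F)(F)F)=[O:1])=[C:8]=[O:9].[C-:2]#[O+:10]`. The ring has five atoms: O1, C2, C8, C6 and C3. C3 carries the trifluoromethyl group, and its neighbour C6 carries a nitrogen with a methyl group and an acetyl group on it. C2 and C8 are the two ring carbonyl carbons, bearing O10 and O9. The step drawn here, read from left to right, is a loss of carbon monoxide from a furan-2,3-dione to an alpha-oxoketene. What has to change? Two bonds break, O1-C2 and C2-C8, and C2 leaves with O10 as carbon monoxide. In the open chain, O1-C3 rises to a double bond, C8-C6 rises to a double bond, and C6-C3 drops to a single bond; in the carbon monoxide, C2-O10 rises to a triple bond.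

The saddle point and the minima on both sides were optimised at B3LYP-D3(BJ)/def2-SVP in the gas phase, and every other level here is a single point on those geometries. How high is this saddle point? How much does the figure depend on the level? Unless something else is named, an energy here is an electronic energy at B3LYP-D3(BJ)/def2-SVP in the gas phase, and a barrier is counted from the reactant at its lowest located minimum. For the geometry's own level, the calculation gives a 26.8 kcal/mol barrier in electronic energy above the reactant at its lowest located minimum at B3LYP-D3(BJ)/def2-SVP in the gas phase. Take the dispersion term away: what then? These geometries yield a 27.5 kcal/mol barrier in electronic energy above the reactant at its lowest located minimum at B3LYP/def2-SVP//B3LYP-D3(BJ)/def2-SVP in the gas phase. And with the other basis set for the first level? The answer is a 23.1 kcal/mol barrier in electronic energy above the reactant at its lowest located minimum at B3LYP-D3(BJ)/def2-TZVP//B3LYP-D3(BJ)/def2-SVP in the gas phase. Does a different functional on the original basis set give the same figure? The step then has a 33.3 kcal/mol barrier in electronic energy above the reactant at its lowest located minimum at PBE0-D3(BJ)/def2-SVP//B3LYP-D3(BJ)/def2-SVP in the gas phase. Two levels remain to be questioned. One brings a 29.8 kcal/mol barrier in electronic energy above the reactant at its lowest located minimum at M06-2X/6-31G(d)//B3LYP-D3(BJ)/def2-SVP in the gas phase. The other brings a 26.4 kcal/mol barrier in electronic energy above the reactant at its lowest located minimum at ωB97M-V/def2-TZVP//B3LYP-D3(BJ)/def2-SVP in the gas phase.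

Now the reaction energies. What does it cost to reach the separate alpha-oxoketene and carbon monoxide? The geometry's own level assigns a reaction energy of 21.0 kcal/mol in electronic energy between the separate, relaxed molecules of the two sides at B3LYP-D3(BJ)/def2-SVP in the gas phase. Beside it stand a reaction energy of 18.1 kcal/mol in electronic energy between the separate, relaxed molecules of the two sides at B3LYP/def2-SVP//B3LYP-D3(BJ)/def2-SVP in the gas phase and a reaction energy of 14.2 kcal/mol in electronic energy between the separate, relaxed molecules of the two sides at B3LYP-D3(BJ)/def2-TZVP//B3LYP-D3(BJ)/def2-SVP in the gas phase. The remaining three are a reaction energy of 29.2 kcal/mol in electronic energy between the separate, relaxed molecules of the two sides at PBE0-D3(BJ)/def2-SVP//B3LYP-D3(BJ)/def2-SVP in the gas phase, a reaction energy of 20.0 kcal/mol in electronic energy between the separate, relaxed molecules of the two sides at M06-2X/6-31G(d)//B3LYP-D3(BJ)/def2-SVP in the gas phase and a reaction energy of 13.7 kcal/mol in electronic energy between the separate, relaxed molecules of the two sides at ωB97M-V/def2-TZVP//B3LYP-D3(BJ)/def2-SVP in the gas phase.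

How large is each barrier's shift, then, counted against the geometry's own level? For the dispersion term, at B3LYP-D3(BJ)/def2-SVP, in electronic energy, the D3(BJ) dispersion term moves the barrier, counted from the reactant at its lowest located minimum, by 0.7 kcal/mol, which counts as about the same. Turning to the basis set, going from B3LYP-D3(BJ)/def2-SVP to B3LYP-D3(BJ)/def2-TZVP//B3LYP-D3(BJ)/def2-SVP, in electronic energy in the gas phase, lowers the barrier, counted from the reactant at its lowest located minimum, by 3.8 kcal/mol. Next, going from B3LYP-D3(BJ)/def2-SVP to PBE0-D3(BJ)/def2-SVP//B3LYP-D3(BJ)/def2-SVP, in electronic energy in the gas phase, raises the barrier, counted from the reactant at its lowest located minimum, by 6.5 kcal/mol. Then, going from B3LYP-D3(BJ)/def2-SVP to M06-2X/6-31G(d)//B3LYP-D3(BJ)/def2-SVP, in electronic energy in the gas phase, raises the barrier, counted from the reactant at its lowest located minimum, by 2.9 kcal/mol. Finally, going from B3LYP-D3(BJ)/def2-SVP to ωB97M-V/def2-TZVP//B3LYP-D3(BJ)/def2-SVP, in electronic energy in the gas phase, moves the barrier, counted from the reactant at its lowest located minimum, by 0.4 kcal/mol, which counts as about the same.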